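What can be read off the structures before anything is computed? The alkyne `N#Cc1cccc([C:9]#[CH:7])c1` has two reacting carbons of different kinds: C7 bears a hydrogen, and C9 bears the aryl ring, whose cyano group stands meta to the alkyne. Its partner `[N-:5]=[N+:4]=[O:2]` is a chain of three atoms, with a formal positive charge on the central N4, a formal negative charge on the end atom N5, and O2 at the other end. Each end of the chain has to reach a carbon, and two pairings are open.

Which bonds does each pairing make? One is drawn as `[N-:5]=[N+:4]=[O:2].N#Cc1cccc([C:9]#[CH:7])c1>>N#Cc1cccc(-[c:9]2[n:5][n:4][o:2][cH:7]2)c1`: O2-C7 forms, N5-C9 forms, and the substituted carbon ends up on nitrogen. The other gives `N#Cc1cccc(-[c:9]2[cH:7][n:5][n:4][o:2]2)c1`: O2-C9 forms, N5-C7 forms, and the substituted carbon ends up on oxygen. Both products hold a five-membered ring.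

What should a reader expect from the structures alone? The forecaster reasoned that N5 was the nucleophilic end of the chain and that O2 was the poorer nucleophile, a premise that is probably mistaken, since in nitrous oxide the oxygen is usually taken as the nucleophilic end. It reasoned that the alkyne would be the acceptor, with its largest unoccupied coefficient at the terminal carbon C7. The forecaster argued that pairing N5 with C7 would give the strongest bonding interaction. It thought that character developing at C9 would spread into the aryl ring. The forecaster judged that the other pairing would suffer an electronic mismatch. The forecaster expected that the path with oxygen on the substituted carbon would have the lower barrier.

The level is ωB97M-V/def2-TZVP//B3LYP-D3(BJ)/def2-SVP in the gas phase, the energies are given in electronic energy and a barrier is counted from the separated molecules, unless something else is named. The blind forecast that the substituted carbon at oxygen path would have the lower barrier does not hold: the barrier in electronic energy above the separated molecules at ωB97M-V/def2-TZVP//B3LYP-D3(BJ)/def2-SVP in the gas phase on the substituted carbon at nitrogen path, 29.9 kcal/mol, and that on the substituted carbon at oxygen path, 29.1 kcal/mol, are about the same.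

What do the two saddle points look like? In each, the reacting atoms form a ring of five atoms. The distances come next, and the optimised structure of one path has 2.09 Å for O2-C7 and 2.08 Å for N5-C9 at the transition state of the substituted carbon at nitrogen path. Its rival has 2.20 Å for O2-C9 and 1.99 Å for N5-C7 at the transition state of the substituted carbon at oxygen path. Distances are one measure, and a second is needed. By bond order is meant the Wiberg bond order in the IAO basis, at B3LYP-D3(BJ)/def2-SVP.

How far have the new bonds come, then? The mean share of their change in bond order that the two forming bonds have made at the transition state of the substituted carbon at nitrogen path, 27%, and that at the transition state of the substituted carbon at oxygen path, 27%, are about the same. Where on the path does that place the two structures? The transition state is early in both paths. A sceptic will also ask whether the two new bonds of a path keep in balance. N5-C9 and O2-C7 are about equally far along at the transition state of the substituted carbon at nitrogen path. Across both paths, the measure to consult is the synchronicity: the synchronicity at the transition state of the substituted carbon at nitrogen path, 0.92, is larger than that at the transition state of the substituted carbon at oxygen path, 0.81.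

Can the two barriers be told apart at all? The barrier in electronic energy above the separated molecules at ωB97M-V/def2-TZVP//B3LYP-D3(BJ)/def2-SVP in the gas phase of the substituted carbon at oxygen path and that of the substituted carbon at nitrogen path lie 0.8 kcal/mol apart, which counts as about the same. The substituted carbon at oxygen path and the substituted carbon at nitrogen path lie too close to name a winner.

What about the far end of each path, the relaxed products? The reaction energy in electronic energy between the separate, relaxed molecules of the two sides at ωB97M-V/def2-TZVP//B3LYP-D3(BJ)/def2-SVP in the gas phase on the substituted carbon at nitrogen path, -45.0 kcal/mol, and that on the substituted carbon at oxygen path, -45.4 kcal/mol, are about the same.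

One question remains: what does the level used for the geometries give for the same two barriers? The barrier in electronic energy above the separated molecules at B3LYP-D3(BJ)/def2-SVP in the gas phase on the substituted carbon at nitrogen path, 24.6 kcal/mol, is higher than that on the substituted carbon at oxygen path, 23.4 kcal/mol.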